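What can be said before any number? Start with the drawing, which gives connections and formal charges and no energy. In `c1cc[n:1]cc1`, N1 is a ring nitrogen with a ring carbon on each side and no other group attached. In `CCC[CH2:7][Cl:6]`, C7 is a methylene end: it carries Cl6 on one side and an unbranched propyl chain on the other. The whole step reads `c1cc[n:1]cc1.CCC[CH2:7][Cl:6]>>CCC[CH2:7][n+:1]1ccccc1.[Cl-:6]`. One bond forms, N1-C7, and one breaks, C7-Cl6. Both molecules on the left are neutral as drawn, while the right side holds a cation with its formal positive charge on N1 and a chloride anion. The step drawn here, read from left to right, is a Menshutkin-type alkylation of an azine at nitrogen by an alkyl halide.

What would one expect from these structures alone? The forecaster pictured N1 attacking C7 from the back side. The forecaster reasoned that the unbranched chain would stand only mildly in the way of that attack. The forecaster judged chloride a moderate leaving group and the ring nitrogen a moderate nucleophile. It reasoned that charge would develop along the whole path. It also thought that the continuum would stabilise the transition state less completely than the separated ions. For the end of the path, the forecaster argued that the new nitrogen-carbon bond would be the stronger of the two. It thought the continuum would compensate the cost of charge separation fairly well. It also reasoned that a small chloride would be incompletely solvated in a continuum. The forecaster concluded that the products would lie mildly below the reactants.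

A barrier means nothing until one knows what is counted and from where. What follows is electronic energy at ωB97M-V/def2-TZVP on geometries from B3LYP-D3(BJ)/ma-def2-SVP (with p functions on hydrogen) in a conductor-like polarizable continuum model of acetonitrile wherever nothing else is named, with each barrier counted from the separated molecules; the geometries were optimised in that medium too. So how high is the saddle point? For this step the calculation finds a barrier in electronic energy above the separated molecules at ωB97M-V/def2-TZVP//B3LYP-D3(BJ)/ma-def2-SVP (with p functions on hydrogen) in a conductor-like polarizable continuum model of acetonitrile that comes to 18.9 kcal/mol. On that height, the blind forecast of 23.0 kcal/mol for the barrier in electronic energy above the separated molecules at ωB97M-V/def2-TZVP//B3LYP-D3(BJ)/ma-def2-SVP (with p functions on hydrogen) in a conductor-like polarizable continuum model of acetonitrile lies 4.1 kcal/mol over the calculated value.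

From where else can the count begin? The two partners also meet in a complex at the reactant end of the path, a minimum that serves as a starting point of its own. The same saddle point carries a barrier in electronic energy above the complex of the two partners at ωB97M-V/def2-TZVP//B3LYP-D3(BJ)/ma-def2-SVP (with p functions on hydrogen) in a conductor-like polarizable continuum model of acetonitrile that comes to 22.5 kcal/mol. How far apart do the two zeros lie? Counted from the complex of the two partners the barrier in electronic energy at B3LYP-D3(BJ)/ma-def2-SVP (with p functions on hydrogen) in a conductor-like polarizable continuum model of acetonitrile is 4.3 kcal/mol higher than counted from the separated molecules. One caution: in a basis of this size each partner borrows the other's basis functions once the two are close, which lowers the complex and the transition state by a few kcal/mol against the separated molecules (basis-set superposition).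

The next thing to ask is how much of the height belongs to the method. Keep the structures fixed and change nothing but the method. The barrier in electronic energy above the separated molecules in a conductor-like polarizable continuum model of acetonitrile, always with the saddle point and the minima on both sides as optimised at B3LYP-D3(BJ)/ma-def2-SVP (with p functions on hydrogen), comes to 11.8 kcal/mol at B3LYP-D3(BJ)/ma-def2-SVP (with p functions on hydrogen), 14.4 kcal/mol at B3LYP-D3(BJ)/def2-TZVP, 19.2 kcal/mol at ωB97X-D/def2-TZVP and 18.9 kcal/mol at ωB97M-V/def2-TZVP.

One question remains: where does the step end? The path closes with a -15.8 kcal/mol reaction energy in electronic energy between the minima at the two ends of the path at ωB97M-V/def2-TZVP//B3LYP-D3(BJ)/ma-def2-SVP (with p functions on hydrogen) in a conductor-like polarizable continuum model of acetonitrile. Beside it stands a -23.3 kcal/mol reaction energy in electronic energy between the minima at the two ends of the path at B3LYP-D3(BJ)/ma-def2-SVP (with p functions on hydrogen) in a conductor-like polarizable continuum model of acetonitrile. Next comes a -12.6 kcal/mol reaction energy in electronic energy between the separate, relaxed molecules of the two sides at ωB97M-V/def2-TZVP//B3LYP-D3(BJ)/ma-def2-SVP (with p functions on hydrogen) in a conductor-like polarizable continuum model of acetonitrile. The blind forecast of -5.0 kcal/mol for the reaction energy in electronic energy between the separate, relaxed molecules of the two sides at ωB97M-V/def2-TZVP//B3LYP-D3(BJ)/ma-def2-SVP (with p functions on hydrogen) in a conductor-like polarizable continuum model of acetonitrile lies 7.6 kcal/mol over the calculated value.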